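`COC/[N:8]=[C:6](\C)[O:2][C:7](C)=O>>COC[N:8]([C:6](C)=[O:2])[C:7](C)=O`

`C[C:7](=O)[O:2]/[C:6](C)=[N:8]/C1CCC1>>C[C:7](=O)[N:8](C1CCC1)[C:6](C)=[O:2]`

Read from left to right, both reactions drawn here are of one class: each is a Mumm rearrangement.

The single change between the two structures is the group on N8: methoxymethyl in the methoxymethyl member, cyclobutyl in the cyclobutyl member. The methoxymethyl group is a methylene carbon carrying a methoxy group, attached to N8 through that methylene. The cyclobutyl group is a saturated ring of four carbons, attached through one ring carbon. Now the common core, for my own reference. Each reactant is an isoimide: N8 is double-bonded to C6, C6 also carries a methyl group and O2, and O2 is bonded to C7, the carbonyl carbon of an acetyl group. In both reactions N8-C7 forms and O2-C7 breaks, so the acetyl group starts on oxygen and ends on nitrogen. In the same step C6-O2 rises to a double bond and C6-N8 drops to a single bond. Position of the varied group: directly on N8, a reacting atom, one end of the new bond, and it stays attached there throughout. Each product is an imide: N8 carries two acetyl groups, one built on C6 with O2 as its carbonyl oxygen, the other built on C7, and the varied group as its third substituent.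

Both levels use one set of geometries, optimised at B3LYP-D3(BJ)/def2-SVP; a gap is called only where it is larger than 1.0 kcal/mol; the two barriers have the same kind of zero: the reactant at its lowest located minimum; the numbers compared are electronic energies in the gas phase.

For the methoxymethyl member the barrier at B3LYP/def2-SVP is 16.7 kcal/mol, for the cyclobutyl member it is 18.9 kcal/mol; the methoxymethyl member's is the lower by 2.2 kcal/mol.

At B3LYP-D3(BJ)/def2-SVP the barrier is 16.4 kcal/mol for the methoxymethyl member and 17.7 kcal/mol for the cyclobutyl member; the methoxymethyl member's is the lower by 1.3 kcal/mol.

Set against B3LYP/def2-SVP, B3LYP-D3(BJ)/def2-SVP moves the methoxymethyl member's barrier by -0.3 kcal/mol and the cyclobutyl member's by -1.2 kcal/mol: the gap (the cyclobutyl member's barrier less the methoxymethyl member's) goes from +2.2 kcal/mol to +1.3 kcal/mol and so moves by 0.9 kcal/mol.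

For the 136 pairs counted in this class, which 109 reactions make up, by size, the median move is 1.3 kcal/mol for a barrier and 0.6 kcal/mol for a gap, and eight gaps of ten move by 1.4 kcal/mol or less; 92 of the pairs have a gap that is called at B3LYP/def2-SVP: at B3LYP-D3(BJ)/def2-SVP the order is kept in 67 of these, turned round in none and too close to call in 25; this pair is one of those counted.

Should a further pair of this class come up, the estimate of the gap at B3LYP-D3(BJ)/def2-SVP is the gap at B3LYP/def2-SVP, to within 1.4 kcal/mol in eight cases of ten; the barriers themselves move at least twice as far: 1.3 kcal/mol in the median against 0.6 kcal/mol; none of these numbers says how accurate either level is.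

Worked on this pair: a move of 0.9 kcal/mol, within the allowance of 1.4 kcal/mol; the pair's order holds: the methoxymethyl member has the lower barrier at B3LYP/def2-SVP and at B3LYP-D3(BJ)/def2-SVP.

How often such an estimate holds was counted on some computed cases of the class; for further cases it may hold less often.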